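Look at the ends of the two molecules. In `CS/[CH:6]=[CH:9]/[CH:5]=[CH2:2]` the methylthio group sits on C6, at one end of a chain of four carbons, and the other end, C2, is a bare methylene. In `C[C:7](C(=O)C(F)(F)F)=[CH2:4]` C7 carries a methyl group and the trifluoroacetyl group, and its double-bond partner C4 is a bare methylene. So each molecule brings one substituted end and one unsubstituted end. Drawn in full, the step is `CS/[CH:6]=[CH:9]/[CH:5]=[CH2:2].C[C:7](C(=O)C(F)(F)F)=[CH2:4]>>CS[C@@H:6]1[CH:9]=[CH:5][CH2:2][CH2:4][C@:7]1(C)C(=O)C(F)(F)F`.

The step drawn here, read from left to right, is a Diels-Alder reaction.

Reading the drawing, C2-C4 and C6-C7 form, two new bonds that close a six-membered ring. C5-C9 rises to a double bond. C2-C5 drops to a single bond, as do C9-C6 and C4-C7. The carbon with the methylthio group and the carbon with the trifluoroacetyl group end up as neighbours in the ring.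

The saddle point is endo, with the trifluoroacetyl carbonyl group s-cis to the C4-C7 double bond, and there the reacting atoms form a ring of six atoms. The saddle point and the minima on both sides were optimised at B3LYP-D3(BJ)/def2-SVP, and every other level here is a single point on those geometries. How high is this barrier, and how far does the number shift from one level to another? What happens to the reaction energy across the same levels?

The setting, unless another is named: electronic energy, B3LYP-D3(BJ)/def2-SVP, the gas phase, with a barrier measured from the separated molecules.

Begin with the same functional on another basis set: set against B3LYP-D3(BJ)/def2-SVP, B3LYP-D3(BJ)/6-31G(d)//B3LYP-D3(BJ)/def2-SVP moves the barrier, counted from the separated molecules, by 0.0 kcal/mol: the two values count as about the same; both barriers are in electronic energy in the gas phase. A third basis set on that functional comes next: set against B3LYP-D3(BJ)/def2-SVP, B3LYP-D3(BJ)/def2-TZVP//B3LYP-D3(BJ)/def2-SVP raises the barrier, counted from the separated molecules, by 5.8 kcal/mol; both barriers are in electronic energy in the gas phase. Two levels with other functionals remain. For the first of them, set against B3LYP-D3(BJ)/def2-SVP, M06-2X/6-31G(d)//B3LYP-D3(BJ)/def2-SVP raises the barrier, counted from the separated molecules, by 4.6 kcal/mol; both barriers are in electronic energy in the gas phase. For the second, set against B3LYP-D3(BJ)/def2-SVP, PBE0-D3(BJ)/def2-TZVP//B3LYP-D3(BJ)/def2-SVP raises the barrier, counted from the separated molecules, by 3.8 kcal/mol; both barriers are in electronic energy in the gas phase.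

Now the barriers themselves, in the same order of levels, with the geometry's own level at the head. One set of structures, the saddle point and the minima on both sides as optimised at B3LYP-D3(BJ)/def2-SVP, gives a barrier in electronic energy above the separated molecules in the gas phase of 2.2 kcal/mol at B3LYP-D3(BJ)/def2-SVP, 2.2 kcal/mol at B3LYP-D3(BJ)/6-31G(d), 8.0 kcal/mol at B3LYP-D3(BJ)/def2-TZVP, 6.8 kcal/mol at M06-2X/6-31G(d) and 6.0 kcal/mol at PBE0-D3(BJ)/def2-TZVP.

Now the reaction energies, level by level in that order. The series opens with a -42.5 kcal/mol reaction energy between the separate, relaxed molecules of the two sides, in electronic energy at B3LYP-D3(BJ)/def2-SVP in the gas phase. Next stands a -42.0 kcal/mol reaction energy between the separate, relaxed molecules of the two sides, in electronic energy at B3LYP-D3(BJ)/6-31G(d)//B3LYP-D3(BJ)/def2-SVP in the gas phase. Then comes a -32.4 kcal/mol reaction energy between the separate, relaxed molecules of the two sides, in electronic energy at B3LYP-D3(BJ)/def2-TZVP//B3LYP-D3(BJ)/def2-SVP in the gas phase. The first of the other two functionals brings a -48.5 kcal/mol reaction energy between the separate, relaxed molecules of the two sides, in electronic energy at M06-2X/6-31G(d)//B3LYP-D3(BJ)/def2-SVP in the gas phase. The series closes with a -43.3 kcal/mol reaction energy between the separate, relaxed molecules of the two sides, in electronic energy at PBE0-D3(BJ)/def2-TZVP//B3LYP-D3(BJ)/def2-SVP in the gas phase.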